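At the saddle point of the reaction `CO/[CH:8]=[CH:1]/[CH:2]=[CH2:3].O=C1C=C(F)C(=O)[CH:4]=[CH:7]1>>CO[C@H:8]1[CH:1]=[CH:2][CH2:3][C@@H:4]2C(=O)C(F)=CC(=O)[C@H:7]12`, the reacting atoms C8, C1, C2, C3, C4 and C7 form a ring of six atoms. As drawn, from left to right, this step is a Diels-Alder reaction. The open chain carries a methoxy group on C8 and ends in a methylene group at C3. In the other reactant, C4 and C7 are joined by a double bond in a six-membered ring with two carbonyl groups, and the fluorine atom stands on the ring's other double bond. Two bonds form, C3-C4 and C8-C7. C2-C1 rises to a double bond, and C3-C2, C1-C8 and C4-C7 each drop to a single bond. The product holds a new six-membered ring that shares C4 and C7 with the old one.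

The saddle point and the minima on both sides were optimised at B3LYP-D3(BJ)/def2-SVP, and every other level is a single point on those geometries. How high is the barrier at the geometry's own level, what do the other levels give, and how far does each lie from that first number? Unless something else is named, barriers are counted from the separated molecules and given in electronic energy, in the gas phase, at B3LYP-D3(BJ)/def2-SVP. This step's numbers are for its exo transition state. The geometry's own level gives a barrier of 7.7 kcal/mol at B3LYP-D3(BJ)/def2-SVP in the gas phase, in electronic energy, above the separated molecules. The first single point, on the same basis set, gives a barrier of 5.5 kcal/mol at PBE0-D3(BJ)/def2-SVP//B3LYP-D3(BJ)/def2-SVP in the gas phase, in electronic energy, above the separated molecules. Another functional on another basis set gives a barrier of 11.7 kcal/mol at M06-2X/6-311+G(d,p)//B3LYP-D3(BJ)/def2-SVP in the gas phase, in electronic energy, above the separated molecules. The next single point keeps that basis set under a new functional, with a barrier of 13.8 kcal/mol at ωB97X-D/6-311+G(d,p)//B3LYP-D3(BJ)/def2-SVP in the gas phase, in electronic energy, above the separated molecules. Keeping that functional on a new basis set leads to a barrier of 16.0 kcal/mol at ωB97X-D/def2-TZVP//B3LYP-D3(BJ)/def2-SVP in the gas phase, in electronic energy, above the separated molecules. The last single point, on that same basis set, brings a barrier of 15.0 kcal/mol at ωB97M-V/def2-TZVP//B3LYP-D3(BJ)/def2-SVP in the gas phase, in electronic energy, above the separated molecules.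

Now the reaction energies. The geometry's own level gives a -37.0 kcal/mol reaction energy at B3LYP-D3(BJ)/def2-SVP in the gas phase, in electronic energy, between the separate, relaxed molecules of the two sides. The single points, in the same sequence, begin with a -47.0 kcal/mol reaction energy at PBE0-D3(BJ)/def2-SVP//B3LYP-D3(BJ)/def2-SVP in the gas phase, in electronic energy, between the separate, relaxed molecules of the two sides. Next comes a -40.5 kcal/mol reaction energy at M06-2X/6-311+G(d,p)//B3LYP-D3(BJ)/def2-SVP in the gas phase, in electronic energy, between the separate, relaxed molecules of the two sides. The third single point gives a -41.2 kcal/mol reaction energy at ωB97X-D/6-311+G(d,p)//B3LYP-D3(BJ)/def2-SVP in the gas phase, in electronic energy, between the separate, relaxed molecules of the two sides. The fourth gives a -38.0 kcal/mol reaction energy at ωB97X-D/def2-TZVP//B3LYP-D3(BJ)/def2-SVP in the gas phase, in electronic energy, between the separate, relaxed molecules of the two sides. The fifth gives a -40.2 kcal/mol reaction energy at ωB97M-V/def2-TZVP//B3LYP-D3(BJ)/def2-SVP in the gas phase, in electronic energy, between the separate, relaxed molecules of the two sides.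

What remains is the distance of each barrier from the geometry's own level. For the first single point, in electronic energy in the gas phase, the change from B3LYP-D3(BJ)/def2-SVP to PBE0-D3(BJ)/def2-SVP//B3LYP-D3(BJ)/def2-SVP lowers the barrier, counted from the separated molecules, by 2.2 kcal/mol. For the second, in electronic energy in the gas phase, the change from B3LYP-D3(BJ)/def2-SVP to M06-2X/6-311+G(d,p)//B3LYP-D3(BJ)/def2-SVP raises the barrier, counted from the separated molecules, by 4.0 kcal/mol. For the third, in electronic energy in the gas phase, the change from B3LYP-D3(BJ)/def2-SVP to ωB97X-D/6-311+G(d,p)//B3LYP-D3(BJ)/def2-SVP raises the barrier, counted from the separated molecules, by 6.1 kcal/mol. For the fourth, in electronic energy in the gas phase, the change from B3LYP-D3(BJ)/def2-SVP to ωB97X-D/def2-TZVP//B3LYP-D3(BJ)/def2-SVP raises the barrier, counted from the separated molecules, by 8.3 kcal/mol. For the fifth, in electronic energy in the gas phase, the change from B3LYP-D3(BJ)/def2-SVP to ωB97M-V/def2-TZVP//B3LYP-D3(BJ)/def2-SVP raises the barrier, counted from the separated molecules, by 7.3 kcal/mol.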